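A methyl group, an amidine group and a nitroso group share one carbon in `[H]/N=[C:1](/N)[CH:2](C)[N:4]=[O:9]>>[H]/N=[C:1](N)\[N+:4]([O-:9])=[CH:2]\C`. A carbon-nitrogen bond forms, a carbon-carbon bond breaks, a carbon-nitrogen single bond becomes a double bond and a nitrogen-oxygen double bond becomes a single bond: this step and the other members of its class, steps that start from one molecule, taken from a public data set and computed anew, share this pattern of bonds. Of a structure only the changing bonds, and which of them have an atom in common, decide on membership; 9 non-hydrogen atoms is the largest member's size. The reactant is an open-chain nitroso compound with no ring and no formal charge. Its central carbon, C2, bears one hydrogen and the methyl group, and its two further neighbours are C1 and N4. C1 is the amidine carbon, with a double bond to an imino nitrogen and a single bond to an amino nitrogen. N4 is the nitroso nitrogen, joined to C2 by a single bond and to O9 by a double bond, and it has no other substituent. C1 and N4 both stand on C2, so these two atoms are one atom apart in the reactant. In this step the amidine group passes from carbon to nitrogen: C2-C1 breaks and C1-N4 forms. C2-N4 rises to a double bond, and N4-O9 drops to a single bond. At the saddle point C1, C2 and N4 form a three-membered ring, and O9 lies outside it. The product is a nitrone, with a formal positive charge on N4, a formal negative charge on O9, and the amidine group now on nitrogen. Geometries from B3LYP-D3(BJ)/def2-SVP; on them electronic energies in the gas phase, barriers from the minimum at the reactant end of the path. This step's barrier is 40.1 kcal/mol at B3LYP-D3(BJ)/def2-SVP and 43.3 kcal/mol at ωB97M-V/def2-TZVP: it moves by +3.2 kcal/mol. Eight of ten of the 33 steps of its class computed alike show a move between +2.6 kcal/mol and +5.7 kcal/mol, with a median of +4.0 kcal/mol: this step lies inside that span. Take the barrier at B3LYP-D3(BJ)/def2-SVP of a next step computed alike and add the median of its class; the barrier at ωB97M-V/def2-TZVP should lie within 1.7 kcal/mol of that: eight of ten or more of the counted steps lay inside. With nothing added this step's barriers at B3LYP-D3(BJ)/def2-SVP and at ωB97M-V/def2-TZVP lie 3.2 kcal/mol apart; adding the median gives 44.1 kcal/mol and leaves 0.8 kcal/mol: within the allowance. This step is itself among the 33 steps counted.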